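The starting molecule is `CS[C:8](=[S:6])[O:10][C:7](C)([CH3:2])[CH2:9]C#N`. Its oxygen O10 bridges two carbons. One is C8, which also carries the double-bonded sulfur S6 and a methylthio group. The other is C7, a carbon with three carbon neighbours: two methyl groups and the methylene carbon C9, which bears the cyano group. All three neighbours of C7 carry hydrogens within reach of S6. A ring of six atoms can close through S6, C8, O10, C7, one of these carbons and its hydrogen.

What does the fork look like? Each path is an elimination, and the two differ in the hydrogen that moves. The methylene hydrogen path is drawn as `CS[C:8](=[S:6])[O:10][C:7](C)(C)[CH2:9]C#N>>CS[C:8]([SH:6])=[O:10].C[C:7](C)=[CH:9]C#N`. Here H9-S6 forms, H9-C9 breaks and C7-O10 breaks, while C9-C7 rises to a double bond. The methyl hydrogen path is drawn as `CS[C:8](=[S:6])[O:10][C:7](C)(CC#N)[CH3:2]>>CS[C:8]([SH:6])=[O:10].C[C:7](CC#N)=[CH2:2]`. Here H2-S6 forms, H2-C2 breaks and C7-O10 breaks, while C2-C7 rises to a double bond. On both paths O10-C8 rises to a double bond and C8-S6 drops to a single bond.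

What do the two sides share? Both paths give `CSC(=O)S`. They part in the second product: `CC(C)=CC#N` has the cyano group on a carbon of the new double bond, and `C=C(C)CC#N` has it one carbon away from that bond. At both transition states the reacting atoms form a ring of six atoms.

Three questions stay open. How far has each bond come at each saddle point, how high do the two saddle points stand, and what sets them apart? For the progress of the bonds, bond orders are Wiberg bond orders in the IAO basis, at B3LYP-D3(BJ)/def2-SVP.

Start with the methylene hydrogen path. Its saddle point shows H9-S6 at 1.75 Å and H9-C9 at 1.28 Å and C7-O10 at 2.12 Å at the transition state of the methylene hydrogen path. On average the three forming and breaking bonds stand at 50% of their change in bond order.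

Now the methyl hydrogen path, where the moving hydrogen comes from C2. Its saddle point shows H2-S6 at 1.83 Å and H2-C2 at 1.23 Å and C7-O10 at 2.20 Å at the transition state of the methyl hydrogen path. On average the three forming and breaking bonds stand at 48% of their change in bond order. The transition state is central in both paths.

How high do the two saddle points stand? Unless something else is named, barriers are counted from the reactant at its lowest located minimum and given in electronic energy, in the gas phase, at ωB97M-V/def2-TZVP//B3LYP-D3(BJ)/def2-SVP. From the methyl hydrogen path to the methylene hydrogen path the barrier in electronic energy above the reactant at its lowest located minimum at ωB97M-V/def2-TZVP//B3LYP-D3(BJ)/def2-SVP in the gas phase goes down by 3.2 kcal/mol, from 38.9 kcal/mol to 35.7 kcal/mol. In the calculation, the methylene hydrogen path is favoured over the methyl hydrogen path, of the paths computed. The level of the geometries gives its own pair of barriers: the barrier in electronic energy above the reactant at its lowest located minimum at B3LYP-D3(BJ)/def2-SVP in the gas phase on the methylene hydrogen path, 29.3 kcal/mol, is lower than that on the methyl hydrogen path, 32.7 kcal/mol.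

What of the two sides once they have parted? The reaction energy in electronic energy between the separate, relaxed molecules of the two sides at ωB97M-V/def2-TZVP//B3LYP-D3(BJ)/def2-SVP in the gas phase on the methylene hydrogen path, 8.1 kcal/mol, is lower than that on the methyl hydrogen path, 13.0 kcal/mol.

Which of the three drawn changes has gone furthest at each saddle point? C7-O10 is further along than H9-S6 at the transition state of the methylene hydrogen path, and C7-O10 is further along than H9-C9 at the transition state of the methylene hydrogen path. The two bonds to the moving hydrogen compare like this: at the transition state of the methylene hydrogen path, H9-C9 and H9-S6 are about equally far along. On the other path, C7-O10 is further along than H2-C2 at the transition state of the methyl hydrogen path, and at the transition state of the methyl hydrogen path, H2-S6 is less advanced than C7-O10.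

How do the saddle points compare as wholes? The mean share of their change in bond order that the three forming and breaking bonds have made at the transition state of the methyl hydrogen path, 48%, and that at the transition state of the methylene hydrogen path, 50%, are about the same. For the balance among the three bonds, the synchronicity at the transition state of the methylene hydrogen path, 0.80, is larger than that at the transition state of the methyl hydrogen path, 0.72.

That leaves the bond that breaks on both paths, and here the two structures can be set directly side by side. C7-O10 at the transition state of the methyl hydrogen path, 2.20 Å, is longer than that bond at the transition state of the methylene hydrogen path, 2.12 Å.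

Does the barrier go along with the C7-O10 distance at the transition state?

In this pair the lower barrier in electronic energy above the reactant at its lowest located minimum at ωB97M-V/def2-TZVP//B3LYP-D3(BJ)/def2-SVP in the gas phase goes with the shorter C7-O10 distance at the transition state.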